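Which bonds have to be made and broken in `C[C:9]1(C)[CH:3]=[C:7](c2ccco2)[CH:4]=[CH:8][S:1]1>>C[C:9](C)=[CH:3]/[C:7](c1ccco1)=[CH:4]\[CH:8]=[S:1]`?

As drawn, from left to right, this step is a six-electron ring opening of a 2H-thiopyran, in which the bond from sulfur to the saturated ring carbon breaks, to an open-chain thiocarbonyl compound with a cis middle double bond.

The one link between atoms that breaks is S1-C9, and no new link between atoms appears.

What is the molecule on the left? It has a six-membered ring of one sulfur atom and five carbon atoms. The ring atoms in sequence are S1, C9, C3, C7, C4 and C8. S1 is singly bonded to C9 and to C8, C3 and C7 share a double bond, and C4 and C8 share another.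

What is the molecule on the right? It is an open chain running C9, C3, C7, C4, C8, S1, with S1 as a terminal atom bonded to C8 alone.

How do the remaining bonds of the chain change? S1-C8 rises to a double bond, C9-C3 rises to a double bond, and C7-C4 rises to a double bond. C3-C7 drops to a single bond, and C4-C8 drops to a single bond.

What sits at the reacting atoms? C9 carries two methyl groups. C7 carries a furan ring, joined through the ring carbon next to the furan oxygen. C3, C4 and C8 carry one hydrogen each.

The energies are electronic, in the gas phase; each reaction energy is taken between the reactant and the product, each at its lowest located minimum; both levels are run on one set of geometries, from B3LYP-D3(BJ)/def2-SVP.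

This step's reaction energy reads 14.9 kcal/mol at M06-2X/def2-TZVP and 16.7 kcal/mol at ωB97M-V/def2-TZVP: a shift of +1.8 kcal/mol.

Over 290 counted steps of this class, the median shift is +1.4 kcal/mol and eight of ten fall between +0.8 kcal/mol and +1.7 kcal/mol; this step, one of those counted, lies over that span.

For a further step of this class, add 1.4 kcal/mol to its reaction energy at M06-2X/def2-TZVP to estimate the one at ωB97M-V/def2-TZVP, give or take 0.6 kcal/mol (how far the span above reaches from its median); it is the shift's spread that the margin measures: how near either level comes to the true value is another matter.

On this step: 14.9 kcal/mol plus 1.4 kcal/mol gives 16.3 kcal/mol; the value computed at ωB97M-V/def2-TZVP is 16.7 kcal/mol, 0.4 kcal/mol away, inside the margin; a step beyond the span's end nearer the median can still lie inside the margin, which is the span's longer side.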